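Let us start with what is drawn on the board: `O=C[C:9]1=[CH:3][CH2:7][N:4]=[N:8][CH2:1]1`. We have a six-membered ring. Reading round from C9, we pass C3, C7, N4, N8 and C1, and then come back to C9. A double bond joins C9 and C3, and a second double bond joins N4 and N8. A formyl group sits on C9, and its carbon lies outside the ring. C1 is a methylene carbon between C9 and N8. C7 is a methylene carbon between C3 and N4. C3 carries one hydrogen and stands next to both C9 and C7.

Two ring bonds break, C7-N4 and C1-N8. C7-C3 rises to a double bond, C9-C1 rises to a double bond, and C3-C9 drops to a single bond. The four carbons leave as the diene `C=CC(=C)C=O`. The two nitrogens leave as `N#N`.

Before any calculation, what should happen? The forecaster reasoned that the gain in going to the nitrogen triple bond should make the step strongly downhill. The forecaster expected an early transition state with the ring still recognizable.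

Which bond should loosen first? The forecaster reasoned that C7-N4 should lengthen first. Density developing at C7 would be allylic through C3 to C9, and the carbonyl on C9 should spread it effectively. If C1-N8 went first, the formyl group would sit on the central carbon of the allyl unit and would help much less. The forecaster concluded that C7-N4 would run ahead of C1-N8 in a single passage with no intermediate.

And how high should the climb be? The forecaster reasoned that a ring expelling dinitrogen should have a moderate barrier and that the formyl group should shave a little more off.

Now we turn to the calculation and walk along the path. The level is B3LYP-D3(BJ)/def2-SVP in the gas phase and the energies are given in electronic energy, unless something else is named; a barrier is counted from the minimum at the reactant end of the path. Charges are IAO charges and bond orders are Wiberg bond orders in the IAO basis.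

Our eyes stay on the two ring bonds that break. At 26% of the stretch of the path in which the bonds change the electronic energy at B3LYP-D3(BJ)/def2-SVP in the gas phase is 8.7 kcal/mol above the minimum at the reactant end of the path, with C7-N4 at 1.92 Å (bond order 0.56), C1-N8 at 1.67 Å (0.73).

Where on the path does the saddle point lie? The transition state comes at 30% of the stretch of the path in which the bonds change. The blind forecast that the transition state would be early holds: judged by how far the bond changes have come, the transition state is early.

How high is that saddle point? The climb comes out as a barrier of 8.9 kcal/mol in electronic energy above the minimum at the reactant end of the path at B3LYP-D3(BJ)/def2-SVP in the gas phase. Beside it stands a barrier of 12.4 kcal/mol in electronic energy above the minimum at the reactant end of the path at ωB97M-V/def2-TZVP//B3LYP-D3(BJ)/def2-SVP in the gas phase. The blind forecast of 28.0 kcal/mol for the barrier in electronic energy above the minimum at the reactant end of the path at B3LYP-D3(BJ)/def2-SVP in the gas phase was 19.1 kcal/mol too high.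

Now for the sequence of the two ring bonds. C7-N4 reaches half of its change at 32% of the stretch of the path in which the bonds change, and C1-N8 reaches half of its change at 43% of that stretch. The blind forecast that C7-N4 would change before C1-N8 along the path has the numbers leaning in its favor: they put C7-N4 ahead, though not by enough on every measure for a firm call.

We look at the same two bonds once more, close to the product end of the stretch, where the ring has opened towards the diene and dinitrogen. At 97% of the stretch of the path in which the bonds change the electronic energy at B3LYP-D3(BJ)/def2-SVP in the gas phase is 18.4 kcal/mol below the minimum at the reactant end of the path, with C7-N4 at 2.55 Å (bond order 0.05), C1-N8 at 2.45 Å (0.06).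

That leaves the form of the path as a whole. The blind forecast that the path would run in one stage holds: the path runs in one stage.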